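`Clc1cccc([C:4]2=[CH:6][C@@H:1]3O[C@H:9]2[CH:5]=[CH:7]3)c1`

The case turns on two bonds, C1-C7 and C9-C5, in `Clc1cccc([C:4]2=[CH:6][C@@H:1]3O[C@H:9]2[CH:5]=[CH:7]3)c1>>Clc1cccc(-[c:4]2[cH:6][cH:1]o[cH:9]2)c1.[CH:7]#[CH:5]`. As drawn, from left to right, this step is a retro-Diels-Alder loss of an alkyne from a 7-oxanorbornadiene to a furan. The reactant is a bicycle with C1 and C9 as its bridgeheads, each bearing one hydrogen. Three bridges join them: the oxygen atom, the two-carbon unit of C6 and C4, and the two-carbon unit of C7 and C5. The carbon atoms C1, C6, C4, C9, C5 and C7 make up a six-membered ring, and the oxygen spans that ring between C1 and C9. C6 and C4 share a double bond, as do C7 and C5. The one substituent on the skeleton stands on C4: a phenyl ring with chlorine meta to the point of attachment. C6, C5 and C7 each bear one hydrogen, and the bridge of C7 and C5 carries no other group. C1-C7 and C9-C5 are the two bonds that break, and no new bond between separate atoms is drawn. Each bridgehead loses one carbon neighbour: C1 keeps C6 and the oxygen, and C9 keeps C4 and the oxygen. The other changes are changes of order. C1-C6 rises to a double bond, C4-C9 rises to a double bond, and C6-C4 drops to a single bond. C5-C7, drawn double in the reactant, is drawn triple in the second product. What is new is a furan ring, carrying the chlorophenyl group on C4, and acetylene, whose carbons C5 and C7 each bear one hydrogen. B3LYP-D3(BJ)/def2-SVP, gas phase, for energies, geometries and harmonic frequencies alike; in this class one molecule passes through the saddle point, and both barriers count from the reactant at its lowest located minimum. Vibrations keep half a quantum each even at absolute zero: the zero-point energy; its change on the way to the saddle point goes into the barrier. 37.0 kcal/mol in electronic energy, 33.7 kcal/mol with zero-point energy: a correction of -3.3 kcal/mol. Four in five of 196 counted reactions of the class show a correction from -3.4 kcal/mol to -2.3 kcal/mol, median -2.9 kcal/mol. For a further reaction of the class: its electronic barrier less 2.9 kcal/mol, margin 0.6 kcal/mol: enough in at least four of five counted reactions. What the median correction gives here, 34.1 kcal/mol, misses the computed 33.7 kcal/mol by 0.4 kcal/mol: inside the margin.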